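The groups at the reacting atoms can be read from the reaction as drawn: `c1ccc([C:2]#[N+:8][CH2-:3])cc1.CO[CH:5]=[CH2:1]>>CO[C@H:5]1[CH2:3][N:8]=[C:2](c2ccccc2)[CH2:1]1`. The step drawn here, read from left to right, is a 1,3-dipolar cycloaddition of a nitrile ylide to an alkene.

In the ylide, C2 carries a phenyl group and is joined by a triple bond to N8, which bears the formal positive charge. N8 is also bonded to C3, a methylene carbon with the formal negative charge. The alkene has a methoxy group on C5, which also bears one hydrogen, while C1 is an unsubstituted methylene carbon. Two bonds form: C2-C1 joins the phenyl-bearing carbon of the ylide to the methylene carbon of the alkene, and C3-C5 joins the methylene carbon of the ylide to the methoxy-bearing carbon. C1-C5 drops to a single bond. The carbon-nitrogen triple bond of the ylide appears in the product as a double bond, and the drawing of the product carries no formal charges. The product is a five-membered ring of C1, C2, N8, C3 and C5, and C5 is drawn there as a stereocentre with a defined configuration.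

The barriers told here are electronic energies, all at B3LYP-D3(BJ)/def2-SVP; the geometries are those optimised in the gas phase, and a solvent model enters by single-point energies on them; every barrier is taken from the separated molecules. For this step the calculation gives a barrier of 8.1 kcal/mol in the gas phase and of 10.0 kcal/mol in a conductor-like polarizable continuum model of acetonitrile; the shift with the change of medium is +1.9 kcal/mol. In the class as counted, 166 steps, the shifts centre on a median of +1.8 kcal/mol, with eight of ten inside +0.8 kcal/mol to +2.7 kcal/mol; this step is one of the counted; it lies within that span. Should a further step of the class come up, add 1.8 kcal/mol to its barrier in the gas phase to estimate the one in the conductor-like model of acetonitrile; the margin that goes with the estimate is 1.0 kcal/mol (so far does the span reach from its median); no error of a continuum model is in that margin, only the spread of the shift; the margin of this class is larger than half of its median shift (1.0 kcal/mol against 1.8 kcal/mol): in eight of ten counted steps the barrier shifts the same way, by +0.8 kcal/mol at one end and +2.7 kcal/mol at the other. On the present step 8.1 kcal/mol plus 1.8 kcal/mol comes out at 9.9 kcal/mol, while the conductor-like model of acetonitrile gives 10.0 kcal/mol, and that leaves 0.1 kcal/mol, inside the margin; the barrier in the gas phase, left as it is, lies 1.9 kcal/mol from the value computed in the conductor-like model of acetonitrile.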